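Let us start with what stands on the board. In `C/[N+:9]([CH2-:6])=[CH:3]/C` the nitrogen N9 carries a methyl group and a formal plus charge, and it has two carbons beside it. C6 is a bare methylene end with a formal minus charge, and C3 bears one hydrogen and a methyl group. In `C[Se][CH:4]=[CH2:7]` the selenium joins a methyl group to C4, and C7 at the other end of the double bond is a bare methylene. So each molecule has one end with a substituent and one end without.

Two carbon-carbon bonds must form, and a ring of five atoms closes through N9. There are two ways to pair the ends. One pairing joins C3 to C7 and C6 to C4, as in `C/[N+:9]([CH2-:6])=[CH:3]/C.C[Se][CH:4]=[CH2:7]>>C[Se][C@@H:4]1[CH2:6][N:9](C)[C@@H:3](C)[CH2:7]1`, and the substituted carbons C3 and C4 end up apart. The other joins C3 to C4 and C6 to C7, and those two substituted carbons end up bonded to each other. In every case C4-C7 drops to a single bond and C3-N9 drops to a single bond. Each pairing has an endo and an exo path, named for the methylseleno group. The apart pairing leads to `C[Se][C@H]1C[C@H](C)N(C)C1` on its endo path and to `C[Se][C@@H]1C[C@H](C)N(C)C1` on its exo path. The bonded pairing leads to `C[Se][C@H]1CCN(C)[C@@H]1C` on its endo path and to `C[Se][C@H]1CCN(C)[C@H]1C` on its exo path.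

What would one expect from these drawings alone? The forecaster reasoned that the methyl group on C3 and the methylseleno group on C4 would stay out of each other's way in the apart pairing. It expected that C3 and C4 would have to approach each other directly in the bonded pairing, and that this would raise the barrier. It reasoned that an endo approach would bring the methylseleno group near the nitrogen methyl group, and that an exo approach would leave it in open space. The forecaster expected that the barriers would rise from exo apart through endo apart and exo bonded to endo bonded.

Unless the sentence names something else, read every energy as electronic energy at ωB97M-V/def2-TZVP on geometries from B3LYP-D3(BJ)/def2-SVP in the gas phase and every barrier as measured from the separated molecules. Now the four barriers: the blind forecast that the barriers would rise in the order the exo substituted carbons apart path, the endo substituted carbons apart path, the exo substituted carbons bonded path and the endo substituted carbons bonded path does not hold: in rising order of the barrier in electronic energy above the separated molecules at ωB97M-V/def2-TZVP//B3LYP-D3(BJ)/def2-SVP in the gas phase: the endo substituted carbons apart path, -1.4 kcal/mol, and the endo substituted carbons bonded path, -1.3 kcal/mol, about the same; the exo substituted carbons bonded path, 0.4 kcal/mol, and the exo substituted carbons apart path, 0.6 kcal/mol, about the same.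

Next we walk to each saddle point, and by bond order is meant the Wiberg bond order in the IAO basis, at B3LYP-D3(BJ)/def2-SVP. Begin with the endo path of the apart pairing: C3-C7 stands at 23% of its change in bond order at the transition state of the endo substituted carbons apart path, and C6-C4 stands at 19% of its change in bond order. At the transition state of the endo substituted carbons apart path, C3-C7 and C6-C4 are about equally far along. The calculation also assigns a synchronicity of 0.90 at the transition state of the endo substituted carbons apart path.

Its bonded counterpart joins the other ends. There C3-C4 stands at 18% of its change in bond order at the transition state of the endo substituted carbons bonded path, and C6-C7 stands at 21% of its change in bond order. C6-C7 and C3-C4 are about equally far along at the transition state of the endo substituted carbons bonded path, and the structure carries a synchronicity of 0.90 at the transition state of the endo substituted carbons bonded path.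

Turning to exo, we take the bonded pairing now: C3-C4 stands at 23% of its change in bond order at the transition state of the exo substituted carbons bonded path, and C6-C7 stands at 29% of its change in bond order. On average the two forming bonds stand at 26% of their change in bond order, with a synchronicity of 0.88 at the transition state of the exo substituted carbons bonded path.

The exo path of the apart pairing remains: C3-C7 stands at 25% of its change in bond order at the transition state of the exo substituted carbons apart path, and C6-C4 stands at 22% of its change in bond order. C3-C7 and C6-C4 are about equally far along at the transition state of the exo substituted carbons apart path, and the optimised structure has a synchronicity of 0.95 at the transition state of the exo substituted carbons apart path. Over the whole set, the transition state is early in all four paths.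

And at the product end of each path? The apart pairing ends with a reaction energy on the endo substituted carbons apart path of -70.9 kcal/mol in electronic energy between the separate, relaxed molecules of the two sides at ωB97M-V/def2-TZVP//B3LYP-D3(BJ)/def2-SVP in the gas phase and with a reaction energy on the exo substituted carbons apart path of -71.5 kcal/mol in electronic energy between the separate, relaxed molecules of the two sides at ωB97M-V/def2-TZVP//B3LYP-D3(BJ)/def2-SVP in the gas phase. The bonded pairing ends with a reaction energy on the endo substituted carbons bonded path of -71.7 kcal/mol in electronic energy between the separate, relaxed molecules of the two sides at ωB97M-V/def2-TZVP//B3LYP-D3(BJ)/def2-SVP in the gas phase and with a reaction energy on the exo substituted carbons bonded path of -70.5 kcal/mol in electronic energy between the separate, relaxed molecules of the two sides at ωB97M-V/def2-TZVP//B3LYP-D3(BJ)/def2-SVP in the gas phase.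

Now we set the barriers beside each other. The four paths cover a range of 2.0 kcal/mol between the lowest and the highest value of the barrier in electronic energy above the separated molecules at ωB97M-V/def2-TZVP//B3LYP-D3(BJ)/def2-SVP in the gas phase in the series. Within the apart pairing, the barrier in electronic energy above the separated molecules at ωB97M-V/def2-TZVP//B3LYP-D3(BJ)/def2-SVP in the gas phase of the endo substituted carbons apart path lies 2.0 kcal/mol below that of the exo substituted carbons apart path. Across the two pairings, the barrier in electronic energy above the separated molecules at ωB97M-V/def2-TZVP//B3LYP-D3(BJ)/def2-SVP in the gas phase of the exo substituted carbons bonded path lies 1.8 kcal/mol above that of the endo substituted carbons apart path. Within the endo paths, the barrier in electronic energy above the separated molecules at ωB97M-V/def2-TZVP//B3LYP-D3(BJ)/def2-SVP in the gas phase of the endo substituted carbons bonded path and that of the endo substituted carbons apart path lie 0.1 kcal/mol apart, which counts as about the same. The endo substituted carbons apart path and the endo substituted carbons bonded path lie too close to name a winner.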